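What can be read off before anything is computed? The step as drawn is `CO[c:3]1[cH:9][cH:6]o[cH:2]1.CCOC(=O)C[CH:5]=[O:1]>>CCOC(=O)C[C@H:5]1[C@@H:6]2O[C@@H:2]([C:3](OC)=[CH:9]2)[O:1]1`. In the five-membered ring, C3 carries the methoxy group and has C2 and C9 as neighbours, while C2 and C6 are the two ring carbons bonded to the ring oxygen. In the second molecule, C5 carries a hydrogen, is double-bonded to O1 and is joined to a methylene group that leads to the ester group.

As drawn, from left to right, this step is a hetero-Diels-Alder reaction of a diene with a heterodienophile.

Which bonds have to change? C6-C5 forms and C2-O1 forms, and these two new bonds tie the molecules to each other. C5-O1 drops to a single bond. In the ring, C6-C9 drops to a single bond, C3-C2 drops to a single bond, and C9-C3 rises to a double bond.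

What has to be known about a number for this step? Its level, to begin with. The saddle point and the minima on both sides were optimised at B3LYP-D3(BJ)/def2-SVP in the gas phase, and every other level here is a single point on those geometries. At the saddle point the reacting atoms form a ring of six atoms, and the arrangement is endo. How high is the barrier at that level, and what does each other level give?

Unless something else is named, barriers are counted from the separated molecules and given in electronic energy, in the gas phase, at B3LYP-D3(BJ)/def2-SVP. The geometry's own level has a barrier of 19.6 kcal/mol in electronic energy above the separated molecules at B3LYP-D3(BJ)/def2-SVP in the gas phase. A single point with another basis set brings a barrier of 17.8 kcal/mol in electronic energy above the separated molecules at B3LYP-D3(BJ)/6-31G(d)//B3LYP-D3(BJ)/def2-SVP in the gas phase. The next single point, with another functional, brings a barrier of 16.2 kcal/mol in electronic energy above the separated molecules at PBE0-D3(BJ)/def2-SVP//B3LYP-D3(BJ)/def2-SVP in the gas phase. The last one brings a barrier of 21.3 kcal/mol in electronic energy above the separated molecules at ωB97X-D/def2-SVP//B3LYP-D3(BJ)/def2-SVP in the gas phase.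

And what of the two ends of the step? The geometry's own level has a -1.9 kcal/mol reaction energy in electronic energy between the separate, relaxed molecules of the two sides at B3LYP-D3(BJ)/def2-SVP in the gas phase. The same single points, taken in the same order, bring a -4.3 kcal/mol reaction energy in electronic energy between the separate, relaxed molecules of the two sides at B3LYP-D3(BJ)/6-31G(d)//B3LYP-D3(BJ)/def2-SVP in the gas phase, then a -9.9 kcal/mol reaction energy in electronic energy between the separate, relaxed molecules of the two sides at PBE0-D3(BJ)/def2-SVP//B3LYP-D3(BJ)/def2-SVP in the gas phase, and then a -6.3 kcal/mol reaction energy in electronic energy between the separate, relaxed molecules of the two sides at ωB97X-D/def2-SVP//B3LYP-D3(BJ)/def2-SVP in the gas phase.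

How far does each barrier lie from the one at the geometry's own level? Taking the basis set first, from B3LYP-D3(BJ)/def2-SVP to B3LYP-D3(BJ)/6-31G(d)//B3LYP-D3(BJ)/def2-SVP the barrier, counted from the separated molecules, falls by 1.8 kcal/mol; both barriers are in electronic energy in the gas phase. For the next level, from B3LYP-D3(BJ)/def2-SVP to PBE0-D3(BJ)/def2-SVP//B3LYP-D3(BJ)/def2-SVP the barrier, counted from the separated molecules, falls by 3.4 kcal/mol; both barriers are in electronic energy in the gas phase. For the last, from B3LYP-D3(BJ)/def2-SVP to ωB97X-D/def2-SVP//B3LYP-D3(BJ)/def2-SVP the barrier, counted from the separated molecules, rises by 1.7 kcal/mol; both barriers are in electronic energy in the gas phase.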